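`COC(=O)[C@H:1](C(C)C)[C:9](=O)[N:4]=[N+:5]=[N-:6]>>COC(=O)[C@H:1](C(C)C)[N:4]=[C:9]=O.[N:5]#[N:6]`

`CC(C)[C@@H:1](C1CCC1)[C:9](=O)[N:4]=[N+:5]=[N-:6]>>CC(C)[C@@H:1](C1CCC1)[N:4]=[C:9]=O.[N:5]#[N:6]`

As drawn, from left to right, either reaction is a Curtius rearrangement.

The single change between the two structures is the group on C1: a methoxycarbonyl group in the methoxycarbonyl member, a cyclobutyl group in the cyclobutyl member. The methoxycarbonyl group is a methyl ester attached through its carbonyl carbon. The cyclobutyl group is a saturated ring of four carbons attached through one ring carbon. The rest of the two reactants is identical. Besides the varied group, C1 carries one hydrogen and an isopropyl group, and it is bonded to C9, the carbonyl carbon of an acyl azide whose nitrogen chain runs N4, N5, N6. In both reactions C1-N4 forms, while C1-C9 and N4-N5 break. C1 gains one bond and loses another, and the varied group sits directly on this reacting atom. C9 keeps its oxygen, and C9-N4, drawn single in the reactant, rises to a double bond. N5-N6, drawn double in the azide, is a triple bond in the product. Each reaction gives two products: an isocyanate, in which N4 stands on C1 and is joined to C9, and a molecule of dinitrogen made up of N5 and N6.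

The numbers compared are barriers at B3LYP-D3(BJ)/def2-SVP in the gas phase; the zero of both barriers is the reactant at its lowest located minimum; each structure is optimised at B3LYP-D3(BJ)/def2-SVP, and the harmonic frequencies are computed on it at the same level; a gap is called only where it is larger than 1.0 kcal/mol; a free energy here means 298.15 K and an ideal gas at 1 atm for every molecule.

In electronic energy the calculation gives 34.8 kcal/mol for the methoxycarbonyl member and 33.7 kcal/mol for the cyclobutyl member: the two lie 1.1 kcal/mol apart, and the cyclobutyl member has the lower barrier.

In free energy one finds a barrier of 31.3 kcal/mol for the methoxycarbonyl member and of 30.3 kcal/mol for the cyclobutyl member: 1.0 kcal/mol apart, and so too close to call.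

With the change of the kind of energy the methoxycarbonyl member's barrier moves by -3.5 kcal/mol and the cyclobutyl member's by -3.4 kcal/mol; the gap, the cyclobutyl member's barrier less the methoxycarbonyl member's, goes from -1.1 kcal/mol to -1.0 kcal/mol: a move of 0.1 kcal/mol.

For the 297 pairs counted in this class, which 203 reactions make up, the median size of a barrier's move is 3.7 kcal/mol, that of a gap's move 0.4 kcal/mol; 0.6 kcal/mol or less holds for eight of ten gaps; where the gap is called in electronic energy, in 146 pairs, the order holds in free energy in 126, turns in none and is too close to call in 20; the count holds this pair too.

Should a further pair of this class come up, what the gap is in electronic energy serves as the estimate in free energy, and 0.6 kcal/mol is what eight of ten keep within; a barrier by itself moves by 3.7 kcal/mol in the median, at least twice as far as a gap (0.4 kcal/mol); these numbers leave aside how near the harmonic treatment comes to the truth.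

This pair's gap moves by 0.1 kcal/mol, within the 0.6 kcal/mol that eight of ten keep; and the order that is called in electronic energy cannot be called in free energy.

How often such an estimate holds was counted on some computed cases of the class; for further cases it may hold less often.

B3LYP-D3(BJ)/def2-SVP puts the electronic barriers too high: on the same geometries ωB97M-V/def2-TZVP gives 26.8 kcal/mol for the methoxycarbonyl member and 25.6 kcal/mol for the cyclobutyl member.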